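In `[CH3:1][CH2:3]C=O` the aldehyde group sits on C3, and C1 is the methyl carbon next to it, so two neighbouring carbons each carry a hydrogen that matters here: H3 on C3 and H1 on C1. In `[CH2:5]=[C:2](C)C` the two methyl groups sit on C2, and C5 is the methylene end of the double bond. Read across the arrow, the drawing is plain enough: C2-H3 and C5-H1 form, while H3-C3 and H1-C1 break. C3-C1 rises to a double bond and C2-C5 drops to a single bond. The products are `[CH2:1]=[CH:3]C=O`, with the aldehyde group still on C3, and `CC(C)C`.

At the saddle point the reacting atoms form a ring of six atoms: C2, H3, C3, C1, H1 and C5. That saddle point and the minima on both sides were optimised at B3LYP-D3(BJ)/def2-SVP, and every other level used here is a single point on those geometries. How high is the barrier for this exchange of two hydrogens, and what is the energy of the overall exchange? How far does each number differ from level to level?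

Unless something else is named, an energy here is an electronic energy at B3LYP-D3(BJ)/def2-SVP in the gas phase, and a barrier is counted from the separated molecules. For this step the calculation finds a barrier in electronic energy above the separated molecules at B3LYP-D3(BJ)/def2-SVP in the gas phase that comes to 39.0 kcal/mol. The overall exchange carries a reaction energy in electronic energy between the separate, relaxed molecules of the two sides at B3LYP-D3(BJ)/def2-SVP in the gas phase that comes to 1.4 kcal/mol.

Next in line comes B3LYP/def2-SVP, which shares its basis set with the level of the geometries. The step now shows a barrier in electronic energy above the separated molecules at B3LYP/def2-SVP//B3LYP-D3(BJ)/def2-SVP in the gas phase that comes to 45.8 kcal/mol. For the overall exchange there is a reaction energy in electronic energy between the separate, relaxed molecules of the two sides at B3LYP/def2-SVP//B3LYP-D3(BJ)/def2-SVP in the gas phase that comes to 1.6 kcal/mol. Set against B3LYP-D3(BJ)/def2-SVP, B3LYP/def2-SVP//B3LYP-D3(BJ)/def2-SVP raises the barrier, counted from the separated molecules, by 6.8 kcal/mol, both in electronic energy in the gas phase.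

The remaining level has a different functional and a different basis set. Its single point yields a barrier in electronic energy above the separated molecules at M06-2X/def2-TZVP//B3LYP-D3(BJ)/def2-SVP in the gas phase that comes to 48.2 kcal/mol. The overall exchange comes with a reaction energy in electronic energy between the separate, relaxed molecules of the two sides at M06-2X/def2-TZVP//B3LYP-D3(BJ)/def2-SVP in the gas phase that comes to 1.8 kcal/mol. Set against B3LYP-D3(BJ)/def2-SVP, M06-2X/def2-TZVP//B3LYP-D3(BJ)/def2-SVP raises the barrier, counted from the separated molecules, by 9.2 kcal/mol, both in electronic energy in the gas phase.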